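The question is what happens along the step `[CH:5]#[N+:2][NH-:3].C/[CH:7]=[CH:4]\CC#N>>C[C@@H:7]1[CH:5]=[N:2][NH:3][C@@H:4]1CC#N`, from the reactant end to the product end, and how high its barrier stands on the way.

Two bonds have to be made, C5-C7 and N3-C4, and neither exists in the reactants. C5 is the terminal carbon of `[CH:5]#[N+:2][NH-:3]`, bonded to N2 and carrying one hydrogen. N3 is the other end of that three-atom chain, with a formal negative charge and one hydrogen, while N2 bears the formal positive charge. C7 and C4 are the two doubly bonded carbons of `C/[CH:7]=[CH:4]\CC#N`: C7 carries the methyl group, C4 the cyanomethyl group. As the two new bonds are made, C7-C4 drops to a single bond, and C5-N2, drawn triple on the left, stands as a double bond on the right. N2-N3 is drawn single on both sides. The hydrogens on C5 and N3 stay where they are, and the cyano group at the end of the side chain on C4 takes no part in the drawn changes. The ring in `C[C@@H:7]1[CH:5]=[N:2][NH:3][C@@H:4]1CC#N` holds five atoms: C5, N2, N3, C4 and C7.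

As drawn, from left to right, this step is a 1,3-dipolar cycloaddition of a nitrile imine to an alkene.

Along the path, two things are to be followed: the bonds and the energy. By bond order is meant the Wiberg bond order in the IAO basis. Unless the sentence names something else, read every energy as electronic energy at B3LYP-D3(BJ)/def2-SVP in the gas phase and every barrier as measured from the complex of the two partners.

The pairs to watch are C5 with C7 and N3 with C4. Once 24% of the stretch of the path in which the bonds change lies behind, the electronic energy at B3LYP-D3(BJ)/def2-SVP in the gas phase has come to 10.6 kcal/mol above the complex of the two partners; C5-C7 measures 2.35 Å (bond order 0.19), N3-C4 measures 2.54 Å (0.15).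

Where does the transition state lie? The transition state is reached at 33% of the stretch of the path in which the bonds change.

How high does it stand? The calculation gives a barrier of 11.3 kcal/mol in electronic energy above the complex of the two partners at B3LYP-D3(BJ)/def2-SVP in the gas phase. Beside that figure stands a barrier of 13.2 kcal/mol in electronic energy above the complex of the two partners at ωB97M-V/def2-TZVP//B3LYP-D3(BJ)/def2-SVP in the gas phase.

How far have the bond changes come at the transition state? Judged by how far the bond changes have come at the transition state, 26% on average (under 40% early, over 60% late), the transition state is early; the per cent of the stretch says where it lies on the way, which is another measure. The path runs in one stage.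

What do C5-C7 and N3-C4 look like toward the far side of the stretch? Once 97% of the stretch of the path in which the bonds change lies behind, the electronic energy at B3LYP-D3(BJ)/def2-SVP in the gas phase has come to 40.5 kcal/mol below the complex of the two partners; C5-C7 measures 1.54 Å (bond order 0.97), N3-C4 measures 1.72 Å (0.88).

At 97% of that stretch the path is not yet at its end: the energy there lies 13.7 kcal/mol above the minimum at the product end of the path. The calculation gives a reaction energy that comes to -54.2 kcal/mol in electronic energy between the minima at the two ends of the path at B3LYP-D3(BJ)/def2-SVP in the gas phase.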